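`C[B@@H-:4](c1ccoc1)[N+:2](C)=[CH2:9]`

Boron B4 in `C[B@@H-:4](c1ccoc1)[N+:2](C)=[CH2:9]>>C[B:4](c1ccoc1)[N:2](C)[CH3:9]` carries a methyl group, a furan ring joined through one of its carbons, and the hydrogen H4, and it is joined to N2. N2 carries a methyl group of its own and is double-bonded to the methylene end C9. As drawn, B4 has a formal negative charge and N2 a formal positive one; neither charge remains on the right. H4-C9 forms, B4-H4 breaks, and C9-N2 drops to a single bond. C9 thus ends as a second methyl group on N2, and B4 keeps its methyl group and its furan ring.

As drawn, from left to right, this step is a hydride shift from boron to carbon in the Lewis adduct of a borane and an imine. The step starts from the Lewis adduct of the borane and the imine, and the B-N bond stays; the saddle point and the path are computed here for that adduct alone, in the gas phase.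

How high is the saddle point between these two ends? And does its height stay one number when the kind of energy, the level or the medium changes?

Unless something else is named, barriers are counted from the reactant at its lowest located minimum and given in electronic energy, in the gas phase, at ωB97M-V/def2-TZVP//B3LYP-D3(BJ)/def2-SVP. On that footing, the calculation places the saddle point at a barrier of 29.5 kcal/mol at ωB97M-V/def2-TZVP//B3LYP-D3(BJ)/def2-SVP in the gas phase, in electronic energy, above the reactant at its lowest located minimum.

What becomes of this number once molecular vibration enters? Zero-point energy is the vibrational energy that a molecule keeps even in its ground state. With that term included, the saddle point stands at a barrier of 27.9 kcal/mol at ωB97M-V/def2-TZVP//B3LYP-D3(BJ)/def2-SVP in the gas phase, in electronic energy with zero-point energy, above the reactant at its lowest located minimum. Going from electronic energy to electronic energy with zero-point energy at B3LYP-D3(BJ)/def2-SVP in the gas phase lowers the barrier, counted from the reactant at its lowest located minimum, by 1.6 kcal/mol.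

Where does enthalpy place it? The computed value is a barrier of 27.8 kcal/mol at ωB97M-V/def2-TZVP//B3LYP-D3(BJ)/def2-SVP in the gas phase, in enthalpy, above the reactant at its lowest located minimum. Going from electronic energy to enthalpy at B3LYP-D3(BJ)/def2-SVP in the gas phase lowers the barrier, counted from the reactant at its lowest located minimum, by 1.7 kcal/mol.

And free energy? The calculation arrives at a barrier of 28.6 kcal/mol at ωB97M-V/def2-TZVP//B3LYP-D3(BJ)/def2-SVP in the gas phase, in free energy (harmonic, 1 atm), above the reactant at its lowest located minimum. Going from electronic energy to free energy (harmonic, 1 atm) at B3LYP-D3(BJ)/def2-SVP in the gas phase moves the barrier, counted from the reactant at its lowest located minimum, by 0.9 kcal/mol: the two values count as about the same.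

What do the low modes change? With them treated apart, the saddle point has a barrier of 28.2 kcal/mol at ωB97M-V/def2-TZVP//B3LYP-D3(BJ)/def2-SVP in the gas phase, in free energy (low modes after Grimme, 1 atm), above the reactant at its lowest located minimum. Going from electronic energy to free energy (low modes after Grimme, 1 atm) at B3LYP-D3(BJ)/def2-SVP in the gas phase lowers the barrier, counted from the reactant at its lowest located minimum, by 1.3 kcal/mol.

Does the standard state move either free energy? The harmonic treatment now yields a barrier of 28.6 kcal/mol at ωB97M-V/def2-TZVP//B3LYP-D3(BJ)/def2-SVP in the gas phase, in free energy (harmonic, 1 M), above the reactant at its lowest located minimum. The treatment of the low modes yields a barrier of 28.2 kcal/mol at ωB97M-V/def2-TZVP//B3LYP-D3(BJ)/def2-SVP in the gas phase, in free energy (low modes after Grimme, 1 M), above the reactant at its lowest located minimum.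

What happens when the geometries stay and the method of the energy changes? Level after level on the same structures (the saddle point and the minima on both sides, from B3LYP-D3(BJ)/def2-SVP), the barrier in electronic energy above the reactant at its lowest located minimum in the gas phase reads 30.3 kcal/mol at B3LYP-D3(BJ)/def2-SVP, 30.6 kcal/mol at B3LYP/6-31G(d), 30.3 kcal/mol at B3LYP-D3(BJ)/6-31G(d) and 29.5 kcal/mol at ωB97M-V/def2-TZVP. Taken singly, in electronic energy in the gas phase, the change from B3LYP-D3(BJ)/def2-SVP to B3LYP/6-31G(d)//B3LYP-D3(BJ)/def2-SVP moves the barrier, counted from the reactant at its lowest located minimum, by 0.3 kcal/mol: the two values count as about the same. Next to that comparison, in electronic energy in the gas phase, the change from B3LYP-D3(BJ)/def2-SVP to B3LYP-D3(BJ)/6-31G(d)//B3LYP-D3(BJ)/def2-SVP moves the barrier, counted from the reactant at its lowest located minimum, by 0.0 kcal/mol: the two values count as about the same.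

Which way does the barrier move in a continuum solvent? Two solvents appear, each in two continuum models. At B3LYP-D3(BJ)/def2-SVP, in electronic energy, a conductor-like polarizable continuum model of acetonitrile in place of the gas phase raises the barrier, counted from the reactant at its lowest located minimum, by 2.7 kcal/mol, and at B3LYP-D3(BJ)/def2-SVP, in electronic energy, the SMD (solvation model based on density) continuum model of acetonitrile in place of the gas phase raises the barrier, counted from the reactant at its lowest located minimum, by 3.0 kcal/mol. In the second solvent, at B3LYP-D3(BJ)/def2-SVP, in electronic energy, a conductor-like polarizable continuum model of toluene in place of the gas phase raises the barrier, counted from the reactant at its lowest located minimum, by 1.4 kcal/mol, and at B3LYP-D3(BJ)/def2-SVP, in electronic energy, the SMD (solvation model based on density) continuum model of toluene in place of the gas phase raises the barrier, counted from the reactant at its lowest located minimum, by 1.6 kcal/mol.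

Where does the path lead?

The step ends with a -33.0 kcal/mol reaction energy at ωB97M-V/def2-TZVP//B3LYP-D3(BJ)/def2-SVP in the gas phase, in electronic energy, between the minima at the two ends of the path.

The calculation also has a -33.7 kcal/mol reaction energy at B3LYP-D3(BJ)/def2-SVP in the gas phase, in electronic energy, between the minima at the two ends of the path.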